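`CC(C)/[CH:1]=[S+:6]/[O-:5].C1CC1[C:2]#[CH:7]`

C1 of the sulfine `CC(C)/[CH:1]=[S+:6]/[O-:5]` bears a hydrogen and an isopropyl group and is double-bonded to S6, which carries O5; S6 has a formal positive charge and O5 a formal negative one. This partner stays the same in all five members. The other partner is a terminal alkyne: C7 bears a hydrogen, and C2 bears the group that varies. That group is cyclopropyl in `C#CC1CC1`, oxazol-2-yl in `C#Cc1ncco1`, ethyl in `C#CCC`, trifluoromethyl in `C#CC(F)(F)F` and 2-furyl in `C#Cc1ccco1`. The cyclopropyl member stands for all of them: `CC(C)/[CH:1]=[S+:6]/[O-:5].C1CC1[C:2]#[CH:7]>>CC(C)[C@@H:1]1[S:6][O:5][C:2](C2CC2)=[CH:7]1`. C1-C7 and O5-C2 form, C1-S6 drops to a single bond, and the triple bond C7-C2 drops to a double bond. The atoms C1, S6, O5, C2 and C7 make up a ring of five atoms at the transition state. The varied group therefore sits directly on a reacting atom, and in the product it stands on the ring carbon bound to O5.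

As drawn, the groups fall into three kinds. The cyclopropyl and ethyl groups join C2 through a carbon bearing only carbon and hydrogen. The trifluoromethyl group joins it through a carbon bearing three fluorines. The oxazol-2-yl and 2-furyl groups join it through a carbon of a five-membered ring, next to the ring oxygen; in the oxazol-2-yl group that carbon also bears the ring nitrogen.

From the structures one would expect the group on C2 to steer the barrier through the way it polarises the alkyne. The forecaster reasoned that C1 would be the nucleophilic end of the dipole and that an electron-poor alkyne terminus would react fastest. It reasoned that the trifluoromethyl group would pull density out of the triple bond by induction and would give the lowest barrier. The two rings should conjugate with the triple bond and should lower its accepting orbital. The oxazol-2-yl ring should come next on account of its ring nitrogen, and the 2-furyl ring should stand slightly above it. The cyclopropyl group should offer only weak conjugation through its bent bonds and should stand above both rings. The ethyl group should act as a simple inductive donor and should give the highest barrier.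

Energies come next. Energies are given in electronic energy at ωB97M-V/def2-TZVP//B3LYP-D3(BJ)/def2-SVP in the gas phase, unless something else is named, and a barrier is counted from the separated molecules. Now the barriers themselves. The blind forecast that the barriers would rise in the order the trifluoromethyl member, the oxazol-2-yl member, the 2-furyl member, the cyclopropyl member and the ethyl member holds as far as the calculation tells them apart: in rising order of the barrier in electronic energy above the separated molecules at ωB97M-V/def2-TZVP//B3LYP-D3(BJ)/def2-SVP in the gas phase: the trifluoromethyl member, 19.2 kcal/mol; the ethyl member, 20.4 kcal/mol, and the cyclopropyl member, 20.6 kcal/mol, and the oxazol-2-yl member, 20.8 kcal/mol, and the 2-furyl member, 20.9 kcal/mol, about the same. The calculation finds a range of 1.7 kcal/mol between the lowest and the highest value of the barrier in electronic energy above the separated molecules at ωB97M-V/def2-TZVP//B3LYP-D3(BJ)/def2-SVP in the gas phase in the series.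

Which quantity moves from member to member beside the barrier? One candidate is the energy of the whole reaction. Closing the ring carries a reaction energy of -54.3 kcal/mol in electronic energy between the separate, relaxed molecules of the two sides at ωB97M-V/def2-TZVP//B3LYP-D3(BJ)/def2-SVP in the gas phase for the cyclopropyl member. Beside it stands a reaction energy of -54.7 kcal/mol in electronic energy between the separate, relaxed molecules of the two sides at ωB97M-V/def2-TZVP//B3LYP-D3(BJ)/def2-SVP in the gas phase for the ethyl member. Next comes a reaction energy of -55.5 kcal/mol in electronic energy between the separate, relaxed molecules of the two sides at ωB97M-V/def2-TZVP//B3LYP-D3(BJ)/def2-SVP in the gas phase for the 2-furyl member. Then comes a reaction energy of -55.7 kcal/mol in electronic energy between the separate, relaxed molecules of the two sides at ωB97M-V/def2-TZVP//B3LYP-D3(BJ)/def2-SVP in the gas phase for the oxazol-2-yl member. The list closes with a reaction energy of -57.6 kcal/mol in electronic energy between the separate, relaxed molecules of the two sides at ωB97M-V/def2-TZVP//B3LYP-D3(BJ)/def2-SVP in the gas phase for the trifluoromethyl member.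

A second candidate is the length of each new bond at the saddle point. The carbon-carbon bond comes first. In rising order of the length of C1-C7 at the transition state: the 2-furyl member, 2.05 Å, and the oxazol-2-yl member, 2.06 Å, about the same; the cyclopropyl member, 2.11 Å; the ethyl member, 2.15 Å; the trifluoromethyl member, 2.23 Å. The carbon-oxygen bond lies at the other alkyne carbon. In rising order of the length of O5-C2 at the transition state: the trifluoromethyl member, 2.15 Å; the ethyl member, 2.29 Å; the cyclopropyl member, 2.37 Å; the oxazol-2-yl member, 2.53 Å; the 2-furyl member, 2.72 Å.

A third candidate is the share of each bond's change already made at the saddle point. Here, by bond order is meant the Wiberg bond order in the IAO basis, at B3LYP-D3(BJ)/def2-SVP. The transition state is early in all five members. Take the trifluoromethyl member: C1-C7 has made 32% of its change in bond order at the transition state of the trifluoromethyl member, and O5-C2 has made 25% of its change in bond order. In the ethyl member, C1-C7 has made 37% of its change in bond order at the transition state of the ethyl member, and O5-C2 has made 23% of its change in bond order. The cyclopropyl member has its own pair: C1-C7 has made 39% of its change in bond order at the transition state of the cyclopropyl member, and O5-C2 has made 20% of its change in bond order. At the transition state of the cyclopropyl member, O5-C2 is less advanced than C1-C7. Turning to the oxazol-2-yl member, C1-C7 has made 42% of its change in bond order at the transition state of the oxazol-2-yl member, and O5-C2 has made 16% of its change in bond order. C1-C7 is further along than O5-C2 at the transition state of the oxazol-2-yl member. In the 2-furyl member, C1-C7 has made 42% of its change in bond order at the transition state of the 2-furyl member, and O5-C2 has made 13% of its change in bond order. At the transition state of the 2-furyl member, C1-C7 is further along than O5-C2.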